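As drawn, the two dienes are `[CH2:3]=[CH:7]/[CH:8]=[CH:2]\OC` and `[CH2:3]=[CH:7]/[CH:8]=[CH:2]\OC(C)=O`, and each meets the same aldehyde, `[O:5]=[CH:6]CF`. An oxygen substituent stands directly on the diene terminus C2, one of the atoms that gains a bond; the other terminus, C3, is an unsubstituted methylene end. On the aldehyde, the carbonyl carbon C6 bears the fluoromethyl group, and the carbonyl oxygen is O5. With the atoms labelled, the methoxy member is written `CO/[CH:2]=[CH:8]\[CH:7]=[CH2:3].FC[CH:6]=[O:5]>>CO[C@@H:2]1[CH:8]=[CH:7][CH2:3][O:5][C@@H:6]1CF` and the acetoxy member `CC(=O)O/[CH:2]=[CH:8]\[CH:7]=[CH2:3].FC[CH:6]=[O:5]>>CC(=O)O[C@H:2]1[CH:8]=[CH:7][CH2:3][O:5][C@H:6]1CF`.

Two bonds form, C2-C6 and C3-O5, and the product contains a six-membered ring of five carbons and one oxygen. Within that ring, C8-C7 rises to a double bond, C2-C8 drops to a single bond and C7-C3 drops to a single bond. The carbonyl bond C6-O5 drops to a single bond as well. The one change between the members lies on the oxygen attached to C2, which carries a methyl group in the methoxy member and an acetyl group in the acetoxy member.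

From these structures the forecaster reasoned that the barrier would depend on how much electron density the group on C2 could push into the diene terminus. It thought the methoxy group a strong donor with a freely available lone pair. It argued that the acetoxy oxygen would be a much weaker donor since its lone pair would already be committed to the ester carbonyl. The forecaster expected the methoxy member to have the lower barrier, and it also guessed the size of the gap.

Here the level is ωB97M-V/def2-TZVP//B3LYP-D3(BJ)/def2-SVP in the gas phase, energies are told in electronic energy and a barrier is measured from the separated molecules, save where something else is named. The blind forecast that the methoxy member would have the lower barrier holds: the barrier in electronic energy above the separated molecules at ωB97M-V/def2-TZVP//B3LYP-D3(BJ)/def2-SVP in the gas phase for the acetoxy member, 30.3 kcal/mol, is higher than that for the methoxy member, 29.1 kcal/mol. On the size of the difference, the blind forecast of 3.0 kcal/mol for the gap by which the methoxy member would lie below the other, both barriers taken in electronic energy above the separated molecules at ωB97M-V/def2-TZVP//B3LYP-D3(BJ)/def2-SVP in the gas phase, came out 1.8 kcal/mol too large, which counts as a hit. Stepping from one member to the other, the barrier in electronic energy above the separated molecules at ωB97M-V/def2-TZVP//B3LYP-D3(BJ)/def2-SVP in the gas phase of the acetoxy member lies 1.2 kcal/mol above that of the methoxy member.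

At the transition state of each member the reacting atoms form a ring of six atoms, and the shape is exo. The next question concerns C2-C6, at the carbon bearing the changed group, and then C3-O5. By bond order is meant the Wiberg bond order in the IAO basis, at B3LYP-D3(BJ)/def2-SVP. The two members are about the same in the C2-C6 distance, the C3-O5 distance, the mean share of their change in bond order that the two forming bonds have made and the synchronicity, all at the transition state. Along the path, the transition state is central in both members.

At the product end of the path, the reaction energy in electronic energy between the separate, relaxed molecules of the two sides at ωB97M-V/def2-TZVP//B3LYP-D3(BJ)/def2-SVP in the gas phase for the methoxy member, -25.2 kcal/mol, is higher than that for the acetoxy member, -29.4 kcal/mol. The energies of the geometry step offer one further comparison of the two barriers. The barrier in electronic energy above the separated molecules at B3LYP-D3(BJ)/def2-SVP in the gas phase for the methoxy member, 22.5 kcal/mol, and that for the acetoxy member, 23.4 kcal/mol, are about the same.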